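`CC(=O)O[CH2:8][C:1]1([Se@@:5](C)=[O:4])CCCC1`

H8-O4, H8-C8 and C1-Se5 are the bonds that have to be made and broken in `CC(=O)O[CH2:8][C:1]1([Se@@:5](C)=[O:4])CCCC1>>CC(=O)O[CH:8]=[C:1]1CCCC1.C[Se:5][OH:4]`. As drawn, from left to right, this step is a selenoxide syn elimination. The reactant is a cyclopentane whose ring carbon C1 carries two substituents and no hydrogen. One substituent is the selenium group: Se5 is bonded to C1, to a methyl group and to O4, the oxygen drawn with a double bond to selenium, and the drawing gives Se5 a defined configuration. The other substituent is the methylene carbon C8, which bears H8, a second hydrogen and the oxygen of an acetate ester. C1 and C8 are neighbours, with Se5 on the one and H8 on the other. H8-C8 breaks, H8-O4 forms and C1-Se5 breaks. New in the products are a double bond from C1 to C8 outside the ring, which leaves C8 with one hydrogen beside the acetate oxygen, and a separate small molecule in which Se5 holds the methyl group and a single bond to O4, while O4 holds the former H8. Both barriers are electronic energies in the gas phase, counted from the reactant at its lowest located minimum, on geometries from B3LYP-D3(BJ)/def2-SVP. +0.6 kcal/mol: by so much this step's barrier moves from M06-2X/def2-TZVP, 30.5 kcal/mol, to ωB97M-V/def2-TZVP, 31.1 kcal/mol. The moves of 151 steps computed alike in its class have the median +0.7 kcal/mol; the middle eight tenths reach from +0.4 kcal/mol to +1.1 kcal/mol: this step lies inside that span. Take the barrier at M06-2X/def2-TZVP of a next step computed alike and add the median of its class; the barrier at ωB97M-V/def2-TZVP should lie within 0.4 kcal/mol of that: it held in eight of ten or more of these steps. If nothing is added, this step's barrier at M06-2X/def2-TZVP is 0.6 kcal/mol off the one at ωB97M-V/def2-TZVP; the sum comes to 31.2 kcal/mol with the median, 0.1 kcal/mol away: within the allowance. This step is one of the 151 steps counted.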